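`Brc1cc(N(C(NNc2cc(c3cnn(c3n2)C)-c2ccc(cc2)OC)=O)C[CH:9]=[CH2:3])[c:4]c(Br)n1`

How close must the radical carbon C4 come to the alkene carbon C9 for this ring to close, and how high is the barrier to that closure?

The reaction as drawn is `Brc1cc(N(C(NNc2cc(c3cnn(c3n2)C)-c2ccc(cc2)OC)=O)C[CH:9]=[CH2:3])[c:4]c(Br)n1>>n1c([c:4]2c(N(C[C@H:9]2[CH2:3])C(=O)NNc2nc3c(c(-c4ccc(OC)cc4)c2)cnn3C)cc1Br)Br`.

As drawn, the step is a five-membered ring closure by an aryl radical on an allyl group.

Begin with the reactant. C4 is the pyridine ring carbon that bears the unpaired electron. One neighbour of C4 carries a bromine atom, and the other carries the nitrogen of the carbonyl group. That same nitrogen holds the allyl group, in which the inner carbon C9 is double-bonded to the terminal carbon C3. Comparing the two drawings, C9-C4 forms and no drawn bond breaks. C3-C9 turns into a single bond. In the product the radical centre is C3, a methylene carbon attached to the new ring at C9, and C9 is a stereocentre.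

Two questions follow from this. How long is the forming bond at the saddle point, and how much has the alkene bond changed there? The computed structure shows C9-C4 of length 2.35 Å at the saddle point, beside C3-C9 of length 1.34 Å at the saddle. For the alkene bond on either side, compare C3-C9 measuring 1.33 Å at the start of the path with C3-C9 of length 1.48 Å at the path's product end. The new bond in the product has C9-C4 of length 1.52 Å at the product end.

Now the energies: how high is the climb, and where does the step finish?

Behind both geometries and energies stands OrbMol v2, which is a neural network potential.

Throughout, the scale is gas-phase electronic energy, from the path's first minimum.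

The ring closure has a 1.4 kcal/mol barrier. The path was followed from a single starting conformer.

The step as a whole has a reaction energy that comes to -36.1 kcal/mol between the path's two minima. The potential aims to copy ωB97M-V/def2-TZVPD.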